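How far can somebody get with this step from the structures alone, `O=[c:5]1[o:6][c:7](-c2ccc(-c3ccncc3)s2)[n:3][s:8]1>>O=[C:5]=[O:6].c1cc(-c2ccc([C:7]#[N+:3][S-:8])s2)ccn1`?

The forecaster pictured the five-membered ring falling apart into two fragments. The step drawn here, read from left to right, is a loss of carbon dioxide from a 1,3,4-oxathiazol-2-one to a nitrile sulfide. Before we follow that thought, let us read the drawing atom by atom. Walking round the ring from the carbonyl carbon, C5 is joined to O6, O6 to C7, C7 to N3, N3 to S8, and S8 back to C5. C7 carries a thiophene ring, and that thiophene carries a pyridine ring. Two ring bonds break, C7-O6 and S8-C5, and no new bond forms. C5, O6 and the carbonyl oxygen leave as carbon dioxide. C7, N3 and S8 stay with the thiophene and the pyridine as the nitrile sulfide. In that drawn product, C7 is triple-bonded to N3, N3 bears a positive charge and S8 a negative one.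

Now take the forecaster's reasons one at a time. The forecaster reasoned that conjugation through the thienyl group on C7 would make the emerging linear unit cheaper to build. It expected C7-O6 to loosen readily on that account. The forecaster thought sulfur soft enough to tolerate a long, partly broken bond to C5. It reasoned that S8-C5 would stand at the greater distance of the two because a sulfur-carbon bond would start out longer.

The barrier came next. The forecaster judged the nitrile sulfide a high-energy dipole. It expected the ring to lose its delocalization before carbon dioxide had formed. Those two costs should set the height of the barrier.

That leaves the look of the transition state. The forecaster assumed the step would be uphill. Both bonds would still be partly intact at the transition state, so the forecaster concluded that it would be central.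

With those expectations laid out, we can go to the calculation, and we begin with the energy. What follows is electronic energy at B3LYP-D3(BJ)/def2-TZVP on geometries from B3LYP-D3(BJ)/def2-SVP in the gas phase wherever nothing else is named, with each barrier counted from the minimum at the reactant end of the path. So how high is the climb? On this path the calculation finds a 33.8 kcal/mol barrier in electronic energy above the minimum at the reactant end of the path at B3LYP-D3(BJ)/def2-TZVP//B3LYP-D3(BJ)/def2-SVP in the gas phase. The blind forecast of 32.0 kcal/mol for the barrier in electronic energy above the minimum at the reactant end of the path at B3LYP-D3(BJ)/def2-TZVP//B3LYP-D3(BJ)/def2-SVP in the gas phase lies 1.8 kcal/mol under the calculated value and counts as a hit. The profile also carries a reaction energy of 7.2 kcal/mol in electronic energy between the minima at the two ends of the path at B3LYP-D3(BJ)/def2-TZVP//B3LYP-D3(BJ)/def2-SVP in the gas phase.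

Now the breaking bonds, one at a time. How far has C7-O6 stretched at the top of the path? The calculation has a C7-O6 distance of 1.37 Å at the reactant end of the path and a C7-O6 distance of 2.03 Å at the transition state. The forecast of 2.00 Å for C7-O6 is 0.03 Å shorter than the calculated value and counts as a hit. And what about S8-C5? The optimised structures show an S8-C5 distance of 1.80 Å at the reactant end of the path and an S8-C5 distance of 2.21 Å at the transition state. The forecast of 2.30 Å for S8-C5 is 0.09 Å longer than the calculated value and counts as a hit.

Distances tell us where the atoms stand, so let us also ask where the electrons stand. By bond order is meant the Wiberg bond order in the IAO basis, by charge the IAO charge, at B3LYP-D3(BJ)/def2-SVP. Start with the atom that leaves in carbon dioxide as its centre. The calculation places 0.37 e on C5 at the reactant end of the path and 0.52 e on C5 at the transition state. The oxygen in the breaking ring bond comes next, with -0.30 e on O6 at the reactant end of the path and -0.43 e on O6 at the transition state. The sulfur has 0.35 e on S8 at the reactant end of the path and 0.11 e on S8 at the transition state. Finally, the ring carbon that bears the thiophene has 0.31 e on C7 at the reactant end of the path and 0.29 e on C7 at the transition state.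

What do the bonds themselves look like at the top? The saddle point has a C7-O6 bond order of 0.27 and an S8-C5 bond order of 0.52. Among the ring bonds that stay, it has a C7-N3 bond order of 2.18 and a C5-O6 bond order of 1.54.

How do the breaking bonds proceed along the path? Along the path the bonds change in one stage. Along the path C7-O6 changes before S8-C5. And how far have they come at the top? C7-O6 stands at 73% of its change in bond order at the transition state, and S8-C5 stands at 50% of its change in bond order. The two breaking bonds have made 62% of their change in bond order on average. Concerning the look of the saddle point, the blind forecast that the transition state would be central does not hold: the transition state is late. On the same geometries the more reliable ωB97M-V/def2-TZVP gives this step a barrier of 42.6 kcal/mol and a reaction energy of +18.2 kcal/mol.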